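`C[N+:6]([B-:4](F)(F)[CH2:3][C:1](c1ccco1)=[CH2:5])=[CH2:8]>>C[N:6]([B:4](F)F)[CH2:8][CH2:5][C:1](c1ccco1)=[CH2:3]`

`CCC[C:1](=[CH2:5])[CH2:3][B-:4](F)(F)[N+:6](C)=[CH2:8]>>CCC[C:1]([CH2:5][CH2:8][N:6](C)[B:4](F)F)=[CH2:3]`

Taken from left to right as drawn, each of the two reactions is a transfer of the allyl group from boron to the imine carbon within the adduct of an allylborane with an imine, over a ring of six, giving an aminoborane.

Notes to self: the 2-furyl member and the propyl member share one labelled skeleton of C1, C3, C5, B4, N6 and C8, with two fluorines on B4 and a methyl on N6. The left-hand side of each reaction is a single molecule. B4 carries C3 and N6, with a formal negative charge on B4 and a formal positive charge on N6. N6 is doubly bonded to the methylene C8. C3 is joined to C1, and C1 is doubly bonded to the methylene end C5. The right-hand side is also a single molecule, with no formal charges: a chain runs from N6 through C8 and C5 to C1, C3 is a methylene end on C1, and B4 stays on N6. New on the right: C5-C8 forms. Gone: C3-B4 breaks. C1-C3 rises to a double bond, C5-C1 drops to a single bond, and N6-C8 drops to a single bond. The one changed group is on C1: a 2-furyl group in the 2-furyl member, a propyl group in the propyl member. On both sides it sits on an atom whose bonds change, next to C3 and C5.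

Either member's reaction energy is a difference between the reactant and the product, each at its lowest located minimum: right-hand side less left-hand side; only the level changes; the reaction energies stay electronic and in the gas phase; the same structures, those optimised at B3LYP-D3(BJ)/def2-SVP, are used at both levels; two reaction energies within 1.0 kcal/mol of each other are too close to call; otherwise the more negative one is named as the lower.

For the reaction energy at B3LYP/def2-SVP the calculation returns -22.2 kcal/mol for the 2-furyl member and -23.9 kcal/mol for the propyl member: the propyl member is lower in reaction energy by 1.7 kcal/mol.

At B3LYP-D3(BJ)/def2-SVP the reaction energy of the 2-furyl member is -23.4 kcal/mol and that of the propyl member -23.4 kcal/mol, one and the same value to the tenth: no lower member is named.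

The difference, the propyl member's reaction energy less the 2-furyl member's, is what a formal exchange would cost or give: the propyl member's reaction forwards together with the 2-furyl member's backwards.

On going from B3LYP/def2-SVP to B3LYP-D3(BJ)/def2-SVP the reaction energy of the 2-furyl member shifts by -1.2 kcal/mol, the one of the propyl member by +0.5 kcal/mol; that takes the difference from -1.7 kcal/mol to 0.0 kcal/mol: a change of 1.7 kcal/mol.

The count for this class covers 182 pairs built from 134 reactions: by size, reaction energies shift by 0.6 kcal/mol in the median and differences change by 0.6 kcal/mol; eight in ten differences change by no more than 1.5 kcal/mol; for the 123 pairs that can be ranked at B3LYP/def2-SVP, the ranking at B3LYP-D3(BJ)/def2-SVP is the same in 85, reversed in 3 and too close to call in 35; the pairs counted for the class include this pair.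

For a pair of the class that was not counted, the difference at B3LYP-D3(BJ)/def2-SVP can be put equal to the one at B3LYP/def2-SVP, a rule that is off by 1.5 kcal/mol or less eight times out of ten; the lower member stays the lower in 85 of 123 pairs that can be ranked; for a single reaction energy the median shift, 0.6 kcal/mol, is not above the 0.6 kcal/mol by which a difference changes; the 1.5 kcal/mol reflects how the differences scatter, not how accurate either level is.

Carried over unchanged, this pair's difference would be off by 1.7 kcal/mol, outside the 1.5 kcal/mol allowed; the propyl member lies lower at B3LYP/def2-SVP, while at B3LYP-D3(BJ)/def2-SVP no lower member can be named.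

How often such an estimate holds was counted on some computed cases of the class; for further cases it may hold less often.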